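A: On seeing `c1c([C:7]#[CH:5])c([N+]([O-])=O)cc2c1nsn2.C1C([N:2]=[N+:3]=[N-:9])CCCC1>>C1CCC(CC1)[n:2]1[c:7]([cH:5][n:9][n:3]1)-c1c([N+](=O)[O-])cc2c(c1)nsn2`, the forecaster reasoned that the azide would have to bend and the alkyne would have to give up its straight line.

B: What is the step, as drawn?

A: As drawn, the step is a cycloaddition of an azide to a terminal alkyne that gives the 1,5-triazole.

B: And the bonds?

A: C5-N9 and C7-N2 form. C7 carries the aryl ring of the substrate, and N2 carries the cyclohexyl group of the cyclohexyl azide.

B: How did the forecaster rate all that bending?

A: It reasoned that this distortion would be the main cost of the barrier.

B: And the ring on the substrate?

A: The forecaster thought the nitro group and the fused thiadiazole would lower the acceptor orbitals of the alkyne. It expected a small gain over a simple alkyne from that. The forecaster reasoned that the cyclohexyl group would stand next to the aryl ring, and it expected that ring to twist and give up part of the gain.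

B: Anything on the two partners as a pair?

A: It expected them to be bound to each other, and it expected part of that binding to be lost at the saddle point. The forecaster judged the barrier on those three counts.

B: And the new bonds?

A: The forecaster reasoned that terminal N9 and terminal C5 would meet unhindered, so C5-N9 should be the more advanced bond. It expected the cyclohexyl group and the ortho-substituted aryl ring to keep C7-N2 longer. The forecaster argued that polarisation of the alkyne by the ring should favour early bonding at C5.

B: So what comes out of the calculation?

A: The source of energies and coordinates is a neural network potential, OrbMol v2. The potential imitates ωB97M-V with def2-TZVPD. Geometries and energies both include a correction from a small network trained on similar steps at the potential's target DFT level. The measure is gas-phase electronic energy, from the two partners' complex. The step comes with a -64.9 kcal/mol reaction energy, from one end of the path to the other.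

B: What is the barrier?

A: The computation returns a 24.4 kcal/mol barrier. The blind guess of 22.0 kcal/mol for the barrier came out 2.4 kcal/mol too low. The start is one located arrangement of the partners, in one conformer, which need not be the lowest.

B: What do the alkyne and the azide look like at the transition state?

A: GFN2-xTB gave charges and Wiberg bond orders. The alkyne carbons show a bond order of 2.48 for C5-C7 in the transition structure. The azide shows a bond order of 1.51 for N2-N3 and a bond order of 2.02 for N3-N9.

B: Now the new bonds. What of C5-N9, between the two terminal atoms?

A: The saddle point has a bond order of 0.35 for C5-N9 and C5-N9 at 2.03 Å in the transition state. The forecast of 2.00 Å for C5-N9 was 0.03 Å too short.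

B: And C7-N2?

A: Here the optimised structure shows a bond order of 0.23 for C7-N2. C7-N2 at the transition state, 2.18 Å, is longer than C5-N9, 2.03 Å. The blind guess of 2.35 Å for C7-N2 in the transition state lay 0.17 Å too long.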